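`O=[C:4]=[C:8](Cl)Cl.FC(F)(F)[C:7]#[CH:9]>>O=[C:4]1[C:8](Cl)(Cl)[CH:9]=[C:7]1C(F)(F)F`

`O=[C:4]=[C:8](Cl)Cl.Cl[C:7]#[CH:9]>>O=[C:4]1[C:8](Cl)(Cl)[CH:9]=[C:7]1Cl`

Taken from left to right as drawn, each of the two reactions is a [2+2] cycloaddition of a ketene with an alkyne to a cyclobutenone.

The single change between the two reactions is the group on C7: a trifluoromethyl group in the trifluoromethyl member, a chlorine atom in the chloro member. The left-hand side of each reaction holds two separate molecules. One is the ketene, the same in both members, in which C4 carries the oxygen and a double bond to C8, and C8 carries two chlorine atoms. The other is an alkyne with a triple bond between C7 and C9, where C9 bears a hydrogen and C7 bears the varied group. The right-hand side of each reaction is one molecule, built on a four-membered carbon ring. Two bonds stand there that the left-hand side lacks: C8-C9 forms, and C4-C7 forms. C8-C4 drops to a single bond, and C7-C9 drops to a double bond. The varied group sits on C7, an atom whose bonds change, on both sides of the arrow: on the left at one end of the triple bond, on the right on a ring atom that holds the new bond to C4. In the chloro member the chlorine atom is bonded to C7 itself; in the trifluoromethyl member the group's own carbon is bonded to C7 and carries the three fluorine atoms.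

Which member has the lower, that is the more negative, reaction energy is said only for differences above 1.0 kcal/mol; either member's reaction energy is a difference between the separate, relaxed molecules of the two sides: right-hand side less left-hand side; the same structures, optimised at B3LYP-D3(BJ)/def2-SVP, are used for both kinds of energy, and the harmonic frequencies come from that level; the level B3LYP-D3(BJ)/def2-SVP and the gas phase are common to the four reaction energies; the conditions behind a free energy are an ideal gas at 1 atm for each molecule, and 298.15 K; where two molecules become one, the free motion of two is traded for vibration in one, and the entropy so lost puts the reaction energy in free energy above the electronic one.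

The trifluoromethyl member has a reaction energy of -58.2 kcal/mol in electronic energy, the chloro member one of -61.9 kcal/mol, so that the chloro member lies 3.7 kcal/mol lower.

For the reaction energy in free energy the calculation returns -42.8 kcal/mol for the trifluoromethyl member and -47.3 kcal/mol for the chloro member; the chloro member's reaction energy is the lower of the two, by 4.5 kcal/mol.

On paper, the chloro member's reaction forwards and the trifluoromethyl member's backwards add up to an exchange, whose energy is the chloro member's reaction energy less the trifluoromethyl member's.

The shifts from electronic energy to free energy are +15.4 kcal/mol (the trifluoromethyl member) and +14.6 kcal/mol (the chloro member); that takes the difference from -3.7 kcal/mol to -4.5 kcal/mol: a change of 0.8 kcal/mol.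

For this class the count runs over 83 pairs, which draw on 74 reactions: 0.7 kcal/mol is the median size of a difference's change, 15.9 kcal/mol that of a reaction energy's shift; in eight pairs out of ten the change is 1.4 kcal/mol or less; a lower member can be named in electronic energy in 77 pairs: in free energy the same member is lower in 70, the other in none, and the call is too close in 7; this pair was itself counted for the class.

If a pair is a new one of this class, carry the difference in electronic energy over unchanged; eight times out of ten the difference in free energy lies within 1.4 kcal/mol of that; in 70 of the 77 ranked pairs the lower member stays the same; a difference changes by 0.7 kcal/mol in the median, a reaction energy on its own shifts by 15.9 kcal/mol: at least twice as much; what is measured is the change of the kind of energy, not the error of the harmonic treatment.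

This pair: a change of 0.8 kcal/mol in the difference, within the 1.4 kcal/mol that covers eight pairs in ten; the ranking is the same both times: the chloro member lies lower in electronic energy and in free energy.

How often such an estimate holds was counted on some computed cases of the class; for further cases it may hold less often.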